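What does it cost to move two protons through one pyridone? I write the step down: `[C@@:11](OC(C)(C)C)(Oc1ccccc1)([NH2+:9][C@]12CC[C@@H]2CN(C1)c1c(c2c(c(CN)cc(=O)n2C2CC2)cc1F)C)[O-:2].c1ccc[c:5](=[O:10])[nH:3]1>>c1cc(O[C@@:11]([NH:9][C@]23[C@H](CC2)CN(c2c(F)cc4c(c2C)n(C2CC2)c(=O)cc4CN)C3)(OC(C)(C)C)[OH:2])ccc1.c1ccc[n:3][c:5]1[OH:10]`. The change drawn is a proton relay via 2-pyridone which converts a zwitterionic tetrahedral adduct into the neutral form.

I read the left side. N9 carries H9 and a formal plus charge. O2 carries a formal minus charge. Both atoms are bonded to C11, which also bears a phenoxy group and a tert-butoxy group. So the two charges stand on neighbours of one carbon. In the pyridone, N3 carries H3, and C5 has a double bond to O10. N3 and C5 are ring neighbours.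

Now the bonds. O2-H3 forms. H9-O10 forms. N9-H9 breaks. N3-H3 breaks. That makes two bonds forming and two breaking. O10-C5 turns into a single bond. In the product the charges on N9 and O2 are gone, the former H9 sits on O10, and N3 carries no hydrogen. The pyridone has become its hydroxypyridine form.

That leaves me with open questions. At the saddle point, which oxygen stands nearer its incoming proton? Which nitrogen stands nearer the proton it gives up? How much bonding does each of the four bonds show? How high is the barrier, and where does the step come out?

I take the oxygens: O2-H3 at the saddle, 1.19 Å, is shorter than H9-O10, 1.29 Å. Now the nitrogens: N9-H9 at the saddle, 1.21 Å, is shorter than N3-H3, 1.28 Å.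

Lengths are one measure. I want the bonding too, and here Wiberg bond orders were taken from GFN2-xTB. The two forming bonds show a bond order of 0.44 for O2-H3 in the transition state and a bond order of 0.35 for H9-O10. The two breaking bonds show a bond order of 0.52 for N9-H9 and a bond order of 0.42 for N3-H3. What about the carbon-oxygen bonds at the two receiving oxygens? The saddle point has a bond order of 1.15 for C11-O2 and a bond order of 1.33 for O10-C5.

Now the energy, with its terms stated: numbers mean gas-phase free energy (1 atm, 298 K, Grimme's treatment of low modes), measured from the path's first minimum, if nothing else is said; in that minimum the molecules lie together as one complex. A neural network potential named OrbMol v2 yielded energies and structures. For this relay of two protons I get a barrier of 2.7 kcal/mol. And the balance of the step? It comes out with a -1.4 kcal/mol reaction energy between the minima at either end, where the products lie together as one complex. The path began from a single initial conformer. The potential was trained to match ωB97M-V with def2-TZVPD. The energy of the saddle point was lowered by three tenths of a kcal/mol, to match DFT on related steps.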